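At the reactant end of the path lies a five-membered ring with one sulfur atom in it, `N#CC1=C(Cl)CS(=O)(=O)C1`. The step as drawn is `N#C[C:6]1=[C:3](Cl)[CH2:4][S:2](=O)(=O)[CH2:1]1>>N#C[C:6]([C:3](Cl)=[CH2:4])=[CH2:1].O=[S:2]=O`. As drawn, from left to right, this step is a cheletropic loss of sulfur dioxide from a 3-sulfolene to a diene.

Read the ring atom by atom. S2 carries two oxygen atoms and is bonded to the methylene carbons C1 and C4. C1 is attached to C6, which bears the cyano group; C4 is attached to C3, which bears the chlorine. C3 and C6 are joined by the ring's double bond.

On the product side stand `[CH2:4]=[C:3](Cl)[C:6](=[CH2:1])C#N` and sulfur dioxide, `O=[S:2]=O`. Two bonds break, C4-S2 and C1-S2. C4-C3 rises to a double bond, C6-C1 rises to a double bond, and C3-C6 drops to a single bond. The four carbons C1, C6, C3 and C4 remain as an open chain. The cyano group stays on C6 and the chlorine stays on C3 on both sides of the arrow.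

The atom to watch along the path is S2, with its bonds to C1 and C4. By bond order is meant the Wiberg bond order in the IAO basis, by charge the IAO charge. Energies are given in electronic energy at B3LYP-D3(BJ)/def2-SVP in the gas phase and a barrier is counted from the minimum at the reactant end of the path, unless something else is named.

Where on the path does the transition state lie? The transition state comes at 47% of the stretch of the path in which the bonds change. The two bonds at S2 are the ones to read at that point: 47% into the stretch of the path in which the bonds change, the electronic energy at B3LYP-D3(BJ)/def2-SVP in the gas phase stands at 21.5 kcal/mol above the minimum at the reactant end of the path; C4-S2 is 2.32 Å long (bond order 0.33), C1-S2 is 2.36 Å long (0.32).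

How high is the climb to this arrangement of C1, S2 and C4? The calculation gives a barrier of 21.5 kcal/mol above the minimum at the reactant end of the path, in electronic energy at B3LYP-D3(BJ)/def2-SVP in the gas phase, and beside it stands a barrier of 35.2 kcal/mol above the minimum at the reactant end of the path, in electronic energy at ωB97M-V/def2-TZVP//B3LYP-D3(BJ)/def2-SVP in the gas phase.

C1-S2 and C4-S2 share the atom S2. Do they change together, or one after the other? Along the path C1-S2 and C4-S2 change together. Along the path the bonds change in one stage.

At which point of the stretch does each bond reach its midpoint? C1-S2 reaches half of its change at 42% of the stretch of the path in which the bonds change, and C4-S2 reaches half of its change at 44% of that stretch.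

And at the transition state, how do C1-S2 and C4-S2 stand against each other? C1-S2 and C4-S2 are about equally far along at the transition state.

How far have the two bonds at S2 come at the transition state? Early or late is judged here by the bond orders: on average the two breaking bonds have come 56% of their way at the transition state (early under 40%, late over 60%), which makes it central; the place on the way, in per cent of the stretch, is a second measure.

Then look again at C4-S2 and C1-S2: 99% into the stretch of the path in which the bonds change, the electronic energy at B3LYP-D3(BJ)/def2-SVP in the gas phase stands at 9.0 kcal/mol above the minimum at the reactant end of the path; C4-S2 is 2.92 Å long (bond order 0.05), C1-S2 is 2.96 Å long (0.03). At 99% of that stretch the path is not yet at its end: the energy there lies 7.5 kcal/mol above the minimum at the product end of the path. In the calculation the step has a 1.5 kcal/mol reaction energy between the minima at the two ends of the path, in electronic energy at B3LYP-D3(BJ)/def2-SVP in the gas phase. A basis as small as def2-SVP describes oxidised sulfur poorly. On the same geometries the more reliable ωB97M-V/def2-TZVP gives this step a reaction energy of +13.0 kcal/mol.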